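In `COc1ccc([CH:6]=[N+:3]=[N-:7])cc1` the carbon C6 carries one hydrogen and the methoxy-substituted phenyl ring, and it is joined to N3, which is joined to the terminal N7. In `[CH2:8]=[CH:1]SC` the alkene carbon C1 carries the methylthio group, while C8 is an unsubstituted methylene end. The whole change is `COc1ccc([CH:6]=[N+:3]=[N-:7])cc1.CS[CH:1]=[CH2:8]>>COc1ccc([C@H:6]2[N:3]=[N:7][CH2:8][C@H:1]2SC)cc1`.

Which bonds must be made? C6-C1 forms and N7-C8 forms, so a ring closes. In the product `COc1ccc([C@H]2N=NC[C@H]2SC)cc1` the aryl group and the methylthio group stand on neighbouring ring carbons. At the transition state the reacting atoms form a ring of five atoms.

How high is the saddle point, and what does that number stand for? A convention comes before any value: unless something else is named, an energy here is an electronic energy at ωB97M-V/def2-TZVP on geometries from B3LYP-D3(BJ)/def2-SVP in the gas phase, and a barrier is counted from the separated molecules. In that convention the cycloaddition has a 15.9 kcal/mol barrier in electronic energy above the separated molecules at ωB97M-V/def2-TZVP//B3LYP-D3(BJ)/def2-SVP in the gas phase.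

What does the zero-point energy do to it? With the vibrational ground levels counted in, the calculation finds a 17.4 kcal/mol barrier in electronic energy with zero-point energy above the separated molecules at ωB97M-V/def2-TZVP//B3LYP-D3(BJ)/def2-SVP in the gas phase.

What of the thermal terms? As computed, going from electronic energy to enthalpy at B3LYP-D3(BJ)/def2-SVP in the gas phase moves the barrier, counted from the separated molecules, by 0.7 kcal/mol, which counts as about the same.

How does the picture look in free energy, with two molecules becoming one saddle point? Here going from electronic energy to free energy (harmonic, 1 atm) at B3LYP-D3(BJ)/def2-SVP in the gas phase raises the barrier, counted from the separated molecules, by 15.1 kcal/mol. The same saddle point then stands at a 31.0 kcal/mol barrier in free energy (harmonic, 1 atm) above the separated molecules at ωB97M-V/def2-TZVP//B3LYP-D3(BJ)/def2-SVP in the gas phase.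

Which vibrations deserve a second look? A gentler handling of the soft ones places the entropy of every vibration between the value of a harmonic oscillator and that of a free rotor, moving toward the rotor as the vibration gets softer, and it leaves every contribution other than the entropy harmonic.

How high is the saddle point once the soft vibrations are handled in this way? The optimised structures then yield a 31.5 kcal/mol barrier in free energy (low modes after Grimme, 1 atm) above the separated molecules at ωB97M-V/def2-TZVP//B3LYP-D3(BJ)/def2-SVP in the gas phase.

What remains is the standard state. For the harmonic free energy the change of standard state leads to a 29.1 kcal/mol barrier in free energy (harmonic, 1 M) above the separated molecules at ωB97M-V/def2-TZVP//B3LYP-D3(BJ)/def2-SVP in the gas phase. With both choices made, the reaction shows a 29.6 kcal/mol barrier in free energy (low modes after Grimme, 1 M) above the separated molecules at ωB97M-V/def2-TZVP//B3LYP-D3(BJ)/def2-SVP in the gas phase.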